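I start with what the forecaster had in front of it. It saw the structures, the bonds that change, the level, the medium and the question. It saw no computed number: no energy, no distance, no bond order. I read the same drawing now.

The step as drawn: `C[C@@:6]12[C@H](C=O)[C@@H](C(F)(F)F)[C@@H:2]([CH:8]=[N:5]1)[N:7]=[N:3]2>>C[C:6]1=[N:5][CH:8]=[CH:2][C@H](C(F)(F)F)[C@H]1C=O.[N:7]#[N:3]`.

As drawn, from left to right, this step is a retro-Diels-Alder loss of dinitrogen from the bicyclic adduct of an azine and an alkene.

I walk round the ring. C6 carries the methyl group. It is bonded to N5, to N3 and to the ring carbon with the aldehyde group. Next along stands the ring carbon with the trifluoromethyl group, and that carbon joins C2. C2 carries one hydrogen and is bonded to C8 and to N7. C8 is double-bonded to N5, and N5 closes the six-membered ring at C6. N3 and N7 share a double bond and span the ring from C6 to C2. That bridge is what leaves. C6-N3 breaks. N7-C2 breaks. N3 and N7 go off as dinitrogen, with a triple bond between them. In the remaining ring, C6-N5 rises to a double bond, C2-C8 rises to a double bond and C8-N5 drops to a single bond. The aldehyde group and the trifluoromethyl group stay on their carbons.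

Now the forecast. The forecaster reasoned that dinitrogen would be an exceptionally stable fragment to lose. It expected a large driving force, and it concluded that the transition state should be early. The forecaster argued that the quaternary carbon C6 should carry partial positive or radical character better than C2. It expected N7-C2 to lag slightly. The forecaster pictured C6-N3 as the longer of the two at the transition state, and it guessed a separate distance for each bond. The forecaster judged that the step should run at or slightly above room temperature, and it guessed its barrier from that.

Now the calculation. I begin with C6-N3, the bond at the methyl-bearing carbon. The optimised structure has C6-N3 measuring 1.52 Å at the reactant end of the path. The saddle point shows C6-N3 measuring 1.81 Å at the transition state. The forecast of 2.15 Å for C6-N3 is 0.34 Å longer than the calculated value.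

Then N7-C2, at the other end of the bridge. The same optimised structure has N7-C2 measuring 1.51 Å at the reactant end of the path. The saddle point shows N7-C2 measuring 1.83 Å at the transition state. The forecast of 2.05 Å for N7-C2 is 0.22 Å longer than the calculated value. Side by side, C6-N3 at the transition state, 1.81 Å, and N7-C2, 1.83 Å, are about the same.

Distances are one gauge. I want bond orders as well. Bond orders are Wiberg bond orders in the IAO basis and charges are IAO charges, at B3LYP-D3(BJ)/def2-SVP. The breaking pair stands at a C6-N3 bond order of 0.57 at the transition state and an N7-C2 bond order of 0.58. C6-N3 has covered 37% of the way to its product bond order, and N7-C2 has covered 38% of the way to its product bond order. At the transition state, N7-C2 and C6-N3 are about equally far along, and the calculation assigns a synchronicity of 0.99 at the transition state. The path runs in one stage, and along the path N7-C2 and C6-N3 change together.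

I check the remaining bonds at the same point. The ring shows a C6-N5 bond order of 1.25 at the transition state, a C2-C8 bond order of 1.24 and a C8-N5 bond order of 1.59. The departing pair of nitrogens has an N3-N7 bond order of 2.33.

Where does all this put the transition state on the path? On average the two breaking bonds stand at 38% of their change in bond order. The blind forecast that the transition state would be early holds: this is an early transition state.

One question remains: the energy. Energies are given in free energy (harmonic, 1 atm) at ωB97M-V/def2-TZVP//B3LYP-D3(BJ)/def2-SVP in the gas phase, unless something else is named, and a barrier is counted from the minimum at the reactant end of the path. The whole step comes with a reaction energy of -44.0 kcal/mol in free energy (harmonic, 1 atm) between the minima at the two ends of the path at ωB97M-V/def2-TZVP//B3LYP-D3(BJ)/def2-SVP in the gas phase. That leaves the height of the pass. For the pass itself the calculation has a barrier in free energy (harmonic, 1 atm) above the minimum at the reactant end of the path at ωB97M-V/def2-TZVP//B3LYP-D3(BJ)/def2-SVP in the gas phase that comes to 7.9 kcal/mol. The blind forecast of 21.0 kcal/mol for the barrier in free energy (harmonic, 1 atm) above the minimum at the reactant end of the path at ωB97M-V/def2-TZVP//B3LYP-D3(BJ)/def2-SVP in the gas phase lies 13.1 kcal/mol over the calculated value.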